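`N#CC/[CH:9]=[CH:2]/[CH2:8][B:7](Cl)Cl>>N#CC[C@H:9]([CH:2]=[CH2:8])[B:7](Cl)Cl`

`F/[CH:9]=[CH:2]/[CH2:8][B:7](Cl)Cl>>F[C@H:9]([CH:2]=[CH2:8])[B:7](Cl)Cl`

Read from left to right, both reactions drawn here are of one class: each is a 1,3-borotropic shift of an allylboron compound.

The single change between the two structures is the group on C9: a cyanomethyl group in the cyanomethyl member and a fluorine atom in the fluoro member. In the cyanomethyl member, a methylene carbon links C9 to the cyano group; in the fluoro member, fluorine is bonded directly to C9. Each reactant has a dichloroboryl group, with boron B7 bearing two chlorine atoms, attached to the methylene carbon C8. C8 is bonded to C2, and C2 is joined to C9 by a double bond. In both reactions, B7-C9 forms and B7-C8 breaks, while C2-C9 drops to a single bond and C8-C2 rises to a double bond. C9, the atom bearing the changed group, therefore gains a bond to boron. In each product, C9 is a stereocentre bearing hydrogen, the changed group, B7 and C2, and C2 and C8 form a terminal vinyl group.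

Each structure is optimised at B3LYP-D3(BJ)/def2-SVP, and the harmonic frequencies are computed on it at the same level; two barriers that lie 1.0 kcal/mol or less apart count as too close to call; a barrier means, for both members, the height above the reactant at its lowest located minimum; the numbers compared are barriers at B3LYP-D3(BJ)/def2-SVP in the gas phase; for the free energies every molecule counts as an ideal gas at 1 atm and 298.15 K. In electronic energy, the cyanomethyl member has a barrier of 24.7 kcal/mol and the fluoro member one of 29.5 kcal/mol: the cyanomethyl member has the lower barrier, by 4.8 kcal/mol. The barriers in free energy are 26.9 kcal/mol for the cyanomethyl member and 31.0 kcal/mol for the fluoro member: the cyanomethyl member has the lower barrier, by 4.1 kcal/mol. Going from electronic energy to free energy, the barrier of the cyanomethyl member moves by +2.2 kcal/mol, that of the fluoro member by +1.5 kcal/mol; the fluoro member's barrier less the cyanomethyl member's makes a gap of +4.8 kcal/mol before the change and of +4.1 kcal/mol after, a move of 0.7 kcal/mol. Among 130 counted pairs that 95 reactions of the class form, the same change of the kind of energy moves a barrier by 2.2 kcal/mol in the median and a pair's gap by 0.5 kcal/mol, sizes without sign; eight of ten gaps move by 0.9 kcal/mol or less; counted over the 88 pairs whose gap is called in electronic energy: the same order in free energy in 82, the other order in none, too close to call in 6; this pair is among those counted. If a further pair of this class is in question, carry the gap over from electronic energy to free energy unchanged and allow 0.9 kcal/mol, which covers eight cases of ten; a barrier by itself moves by 2.2 kcal/mol in the median, at least twice as far as a gap (0.5 kcal/mol); none of these numbers says how accurate the harmonic treatment is. The gap of this pair moves by 0.7 kcal/mol, which lies within the 0.9 kcal/mol that covers eight cases of ten; the order of the two holds, with the cyanomethyl member the lower in electronic energy as in free energy.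

How often such an estimate holds was counted on some computed cases of the class; for further cases it may hold less often.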